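`C=C/[CH:6]=[N+:5](/C)[O-:4].C/[CH:2]=[CH:8]/C=O>>C=C[C@H:6]1[N:5](C)[O:4][C@H:2](C)[C@H:8]1C=O`

`C=C/[CH:6]=[N+:5](/C)[O-:4].C/[CH:8]=[CH:2]/C>>C=C[C@H:6]1[N:5](C)[O:4][C@H:2](C)[C@H:8]1C`

The pair shown is made of two reactions of a single class: each time, from left to right as drawn, a 1,3-dipolar cycloaddition of a nitrone to an alkene.

One swap separates the members: the group on C8 is a formyl group in the formyl member and a methyl group in the methyl member. Everything else in these notes goes for both. Left-hand side: two molecules. One is the nitrone, with the double bond C6-N5, a positive formal charge on N5, a negative one on O4, a vinyl group on C6 and a methyl group on N5. The other is an alkene with the double bond C8-C2, a methyl group on C2 and the swapped group on C8. Right-hand side: one uncharged molecule, a five-membered ring running C6, N5, O4, C2, C8. New on the right: C6-C8 forms, and O4-C2 forms. C6-N5 drops to a single bond, and C8-C2 drops to a single bond. As drawn, no pair of atoms comes apart; what is gone is the two double bonds and the two formal charges. Position of the swapped group: directly on C8, an atom whose bonds change. On the left that atom is an alkene carbon; on the right it is a ring carbon between C6 and C2.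

Both reaction energies are defined alike: the difference between the separate, relaxed molecules of the two sides, with the left-hand side subtracted; lower means further towards the negative; at 1.0 kcal/mol or less apart, two reaction energies are too close to call; the four reaction energies are electronic energies, computed for the gas phase; at neither level is a structure relaxed again: reactants and products stand as optimised at B3LYP-D3(BJ)/def2-SVP.

Taken at B3LYP/def2-SVP, the reaction energy is -8.2 kcal/mol in the formyl member's case and -16.4 kcal/mol in the methyl member's: the methyl member is lower in reaction energy by 8.2 kcal/mol.

The formyl member's reaction energy at B3LYP-D3(BJ)/def2-SVP amounts to -17.0 kcal/mol, the methyl member's to -24.1 kcal/mol: a difference of 7.1 kcal/mol, and the methyl member lies lower.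

Subtracting the formyl member's reaction energy from the methyl member's gives the energy of a formal exchange: the methyl member's reaction forwards, the formyl member's backwards.

The shifts from B3LYP/def2-SVP to B3LYP-D3(BJ)/def2-SVP are -8.8 kcal/mol (the formyl member) and -7.7 kcal/mol (the methyl member); the difference between the two changes by 1.1 kcal/mol, from -8.2 kcal/mol to -7.1 kcal/mol.

The count for this class covers 542 pairs built from 654 reactions: the median sizes are 7.2 kcal/mol for the shift of a reaction energy and 0.6 kcal/mol for the change of a difference; in eight pairs out of ten the change stays at 1.2 kcal/mol or less; of 382 pairs with a lower member at B3LYP/def2-SVP, that member is still the lower at B3LYP-D3(BJ)/def2-SVP in 344, the other one in 2, and the call is too close in 36; this pair is one of the pairs counted for the class.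

If a pair is a new one of this class, the difference at B3LYP-D3(BJ)/def2-SVP can be put equal to the one at B3LYP/def2-SVP, a rule that is off by 1.2 kcal/mol or less eight times out of ten; in 344 of the 382 ranked pairs the lower member stays the same; a difference changes by 0.6 kcal/mol in the median, a reaction energy on its own shifts by 7.2 kcal/mol: at least twice as much; whether either level is right in itself, these counts do not say.

This pair's own difference changes by 1.1 kcal/mol between the two settings, within the rule's 1.2 kcal/mol; the ranking is the same both times: the methyl member lies lower at B3LYP/def2-SVP and at B3LYP-D3(BJ)/def2-SVP.

How often such an estimate holds was counted on some computed cases of the class; for further cases it may hold less often.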